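What can the drawings alone vouch for? The step as drawn is `C1C[N+:4]([O-:8])=[CH:2]C1.CC(=O)[N:3]=[C:5]=S>>CC(=O)[N:3]1[O:8][N:4]2CCC[C@H:2]2[C:5]1=S`. On the left, O8 sits on N4 and bears the negative charge, N4 bears the positive one, and N4 is doubly bonded to C2, which carries one hydrogen. Both N4 and C2 stand in a five-membered ring closed by three methylene groups. In the other partner, an acetyl group sits on N3, N3 is doubly bonded to C5, and C5 carries a doubly bonded sulfur. Two bonds form: C2-C5 and O8-N3. C2-N4 drops to a single bond, and so does C5-N3. The product holds a new five-membered ring of N3, O8, N4, C2 and C5, with the sulfur still on C5.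

As drawn, from left to right, this step is a 1,3-dipolar cycloaddition of a nitrone to an isothiocyanate. This way round at the carbon-nitrogen double bond is one of several ways in which these two partners could add: at either double bond of the isothiocyanate group, and either way round at each; calculation alone does not settle which way such partners take in an experiment.

What has to be known next is where the energies come from. The saddle point, which is exo, and the minima on both sides were optimised at B3LYP-D3(BJ)/def2-SVP, and every other level named below is a single point on those geometries. Here the level is B3LYP-D3(BJ)/def2-SVP in the gas phase, energies are told in electronic energy and a barrier is measured from the separated molecules, save where something else is named.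

Two questions stay open. How high is this saddle point at each level? And how far does each of those barriers stand from the one at the geometry's own level?

Take the height of the saddle point. The barrier in electronic energy above the separated molecules in the gas phase, always with the saddle point and the minima on both sides as optimised at B3LYP-D3(BJ)/def2-SVP, comes to 18.4 kcal/mol at B3LYP-D3(BJ)/def2-SVP, 25.9 kcal/mol at B3LYP/6-31G(d), 25.8 kcal/mol at B3LYP-D3(BJ)/def2-TZVP, 24.8 kcal/mol at M06-2X/6-311+G(d,p), 24.7 kcal/mol at ωB97M-V/def2-TZVP and 24.1 kcal/mol at ωB97X-D/6-311+G(d,p).

A barrier leaves the energy of the product unsaid, and that needs checking separately. The calculation opens with a 10.8 kcal/mol reaction energy at B3LYP-D3(BJ)/def2-SVP in the gas phase, in electronic energy, between the separate, relaxed molecules of the two sides. Next come a 17.7 kcal/mol reaction energy at B3LYP/6-31G(d)//B3LYP-D3(BJ)/def2-SVP in the gas phase, in electronic energy, between the separate, relaxed molecules of the two sides and a 17.6 kcal/mol reaction energy at B3LYP-D3(BJ)/def2-TZVP//B3LYP-D3(BJ)/def2-SVP in the gas phase, in electronic energy, between the separate, relaxed molecules of the two sides. The remaining three are a 7.7 kcal/mol reaction energy at M06-2X/6-311+G(d,p)//B3LYP-D3(BJ)/def2-SVP in the gas phase, in electronic energy, between the separate, relaxed molecules of the two sides, a 6.9 kcal/mol reaction energy at ωB97M-V/def2-TZVP//B3LYP-D3(BJ)/def2-SVP in the gas phase, in electronic energy, between the separate, relaxed molecules of the two sides and a 10.8 kcal/mol reaction energy at ωB97X-D/6-311+G(d,p)//B3LYP-D3(BJ)/def2-SVP in the gas phase, in electronic energy, between the separate, relaxed molecules of the two sides.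

That leaves the second question, and a sceptic wants each distance stated on its own, in the sequence used for the barriers. To begin, set against B3LYP-D3(BJ)/def2-SVP, B3LYP/6-31G(d)//B3LYP-D3(BJ)/def2-SVP raises the barrier, counted from the separated molecules, by 7.5 kcal/mol; both barriers are in electronic energy in the gas phase. Next, set against B3LYP-D3(BJ)/def2-SVP, B3LYP-D3(BJ)/def2-TZVP//B3LYP-D3(BJ)/def2-SVP raises the barrier, counted from the separated molecules, by 7.4 kcal/mol; both barriers are in electronic energy in the gas phase. Then, set against B3LYP-D3(BJ)/def2-SVP, M06-2X/6-311+G(d,p)//B3LYP-D3(BJ)/def2-SVP raises the barrier, counted from the separated molecules, by 6.4 kcal/mol; both barriers are in electronic energy in the gas phase. Further on, set against B3LYP-D3(BJ)/def2-SVP, ωB97M-V/def2-TZVP//B3LYP-D3(BJ)/def2-SVP raises the barrier, counted from the separated molecules, by 6.3 kcal/mol; both barriers are in electronic energy in the gas phase. Finally, set against B3LYP-D3(BJ)/def2-SVP, ωB97X-D/6-311+G(d,p)//B3LYP-D3(BJ)/def2-SVP raises the barrier, counted from the separated molecules, by 5.7 kcal/mol; both barriers are in electronic energy in the gas phase.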